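I look at `[H]/N=[CH:4]/[N:1]=[C:5](/CC)[O:2]C` and ask what a forecaster would think on seeing it beside `[H]/N=[CH:4]/[O:2]C` and `CC[C:5]#[N:1]`. The forecaster pictured the methoxy oxygen as the attacking atom. It reasoned that an oxygen lone pair would reach for the imine carbon. It thought that a lone pair growing on the nitrogen would push the neighbouring carbon-oxygen bond apart. The forecaster assumed that the ethyl and methyl groups would matter hardly at all.

I check the drawing myself. O2 is bonded to C5 in the reactant. N1 joins C5 and C4. In the products O2 is bonded to C4, and N1 stays with C5 alone. So C4-O2 forms. N1-C4 breaks. C5-O2 breaks. The four reacting atoms, C4, N1, C5 and O2, form a ring of four at the saddle point. Good. That much is fixed by the structures.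

Next, the height. The forecaster argued that the reactant's delocalisation would have to be given up at the saddle point. It reasoned that the small ring would add to the cost. Against this the forecaster thought that in-plane lone pairs would do the work, and it judged that the product pair would be strongly stabilised. The barrier was therefore expected to stay beneath those of truly forbidden four-centre shifts.

Then the geometry. Both breaking bonds were expected to be stretched at the saddle point. The forecaster thought that the carbon-oxygen one would be the more stretched, because the nitrile would by then be forming. The forecaster concluded that bond making and bond breaking would be in balance, and it expected a central transition state.

Now I turn to the calculation, geometry before energy. The calculation gives the saddle point C4-O2 at 1.71 Å and N1-C4 at 1.87 Å and C5-O2 at 1.68 Å at the transition state. I need a convention before I read bond orders: by bond order is meant the Wiberg bond order in the IAO basis, by charge the IAO charge, at B3LYP-D3(BJ)/def2-SVP on the data set's geometries. The calculation gives C4-O2 with a bond order of 0.54 at the transition state, and beside it C5-N1 with a bond order of 2.24. On the two breaking bonds: the bond order of C5-O2 at the transition state, 0.54, is larger than that of N1-C4, 0.46. On the shares of change: N1-C4 has made 59% of its change in bond order at the transition state, and C5-O2 has made 50% of its change in bond order. So the guess that C5-O2 would be the more stretched does not hold: N1-C4 is the longer and the further broken. Over the whole set, the three forming and breaking bonds have made 53% of their change in bond order on average.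

Now I need energies, and a convention for them: what follows is electronic energy at B3LYP-D3/TZVP in the gas phase wherever nothing else is named, with each barrier counted from the reactant as the data set optimised it on its own. The saddle point and the energies, at B3LYP-D3/TZVP, come from the RGD1 data set, which assigned the saddle point to this reaction with a trained classifier and reports no path followed from it at a DFT level; ours, on the data set's geometries, are the bond orders and charges, at B3LYP-D3(BJ)/def2-SVP. The calculation gives a barrier in electronic energy at B3LYP-D3/TZVP in the gas phase (above the reactant as the data set optimised it on its own) that comes to 72.8 kcal/mol. For the balance of the two sides it gives a reaction energy of 3.9 kcal/mol in electronic energy at B3LYP-D3/TZVP in the gas phase (between the molecules of the two sides, each as the data set optimised it on its own). For the back reaction it gives a reverse barrier of 68.9 kcal/mol in electronic energy at B3LYP-D3/TZVP in the gas phase (above the separate products, each as the data set optimised it on its own).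

I go through the verdicts one at a time. On the barrier: the blind forecast of 33.0 kcal/mol for the barrier in electronic energy at B3LYP-D3/TZVP in the gas phase (above the reactant as the data set optimised it on its own) lies 39.8 kcal/mol under the calculated value. On the carbon-nitrogen distance: the blind forecast of 1.78 Å for N1-C4 at the transition state is 0.09 Å shorter than the calculated value and counts as a hit. On the carbon-oxygen distance: the forecast of 1.85 Å for C5-O2 is 0.17 Å longer than the calculated value. On the character of the saddle point: the blind forecast that the transition state would be central holds: this is a central transition state.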